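Which alkyne carbon does the carbonyl carbon of `O=[C:9]=[C:8](F)F` bond to when it meets `CC[C:4]#[C:6]C(C)(C)C`? I start with what I can read off the drawings. The ketene has a chain of three atoms, oxygen, C9 and C8. C9 is the carbonyl carbon. C8 carries both fluorines. The alkyne has its triple bond between C4 and C6. C4 carries the ethyl group. C6 carries the tert-butyl group. That gives me four carbons to pair. Each ketene carbon must find one alkyne carbon, and two pairings exist.

I write down the lighter-group path. The carbonyl carbon goes to the carbon with the ethyl group: `O=[C:9]=[C:8](F)F.CC[C:4]#[C:6]C(C)(C)C>>CC[C:4]1=[C:6](C(C)(C)C)[C:8](F)(F)[C:9]1=O`. Here C9-C4 forms and C8-C6 forms. The product is `CCC1=C(C(C)(C)C)C(F)(F)C1=O`.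

Now I swap the partners for the heavier-group path. The carbonyl carbon goes to the carbon with the tert-butyl group: `O=[C:9]=[C:8](F)F.CC[C:4]#[C:6]C(C)(C)C>>CC[C:4]1=[C:6](C(C)(C)C)[C:9](=O)[C:8]1(F)F`. Here C9-C6 forms and C8-C4 forms. The product is `CCC1=C(C(C)(C)C)C(=O)C1(F)F`.

I check both products. Each is a four-membered ring. Each ring holds a carbonyl carbon, a difluorinated carbon and two alkene carbons. In both products C8-C9 drops to a single bond, and the old triple bond C4-C6 is now a double bond. The two rings have the same atoms and differ in their neighbours. In one, the carbonyl carbon is bonded to the ethyl-bearing carbon. In the other, it is bonded to the tert-butyl-bearing carbon.

That settles the fork. Three questions stay open, and I take them in turn. How high is the barrier on each path? Does the gap between the two barriers single out one pairing? And what differs between the two transition states?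

I begin with the heights. Energies are given in electronic energy at ωB97M-V/def2-TZVP//B3LYP-D3(BJ)/def2-SVP in the gas phase and a barrier is counted from the complex of the two partners, unless something else is named. Now I put the two paths side by side: the barrier in electronic energy above the complex of the two partners at ωB97M-V/def2-TZVP//B3LYP-D3(BJ)/def2-SVP in the gas phase on the lighter-group carbon to carbonyl carbon path, 5.3 kcal/mol, and that on the heavier-group carbon to carbonyl carbon path, 5.6 kcal/mol, are about the same. How wide is the gap between them? The barrier in electronic energy above the complex of the two partners at ωB97M-V/def2-TZVP//B3LYP-D3(BJ)/def2-SVP in the gas phase of the heavier-group carbon to carbonyl carbon path and that of the lighter-group carbon to carbonyl carbon path lie 0.3 kcal/mol apart, which counts as about the same. Does that gap single out one pairing? The lighter-group carbon to carbonyl carbon path and the heavier-group carbon to carbonyl carbon path lie too close to name a winner.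

I move on to the structures at the top of each barrier. I need my terms for that. By bond order is meant the Wiberg bond order in the IAO basis, by charge the IAO charge, at B3LYP-D3(BJ)/def2-SVP. Where do the two saddle points stand on their paths? The transition state is early in both paths.

Next I hold the two saddle points against each other. The two paths are about the same in the mean share of their change in bond order that the two forming bonds have made, the charge on C8, the charge on C9 and the synchronicity, all at the transition state. I note that and turn to what differs.

I take the lighter-group path again. Two new bonds are under way at one saddle point. Which of C9-C4 and C8-C6 has come further? At the transition state of the lighter-group carbon to carbonyl carbon path, C8-C6 is less advanced than C9-C4. What charge do the two alkyne carbons carry at that point? The calculation has -0.01 e on C4 at the transition state of the lighter-group carbon to carbonyl carbon path and 0.04 e on C6.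

Now the heavier-group path, with the partners swapped. Which of C9-C6 and C8-C4 has come further here? In the calculation, C9-C6 is further along than C8-C4 at the transition state of the heavier-group carbon to carbonyl carbon path. And the same two alkyne carbons? The optimised structure has 0.00 e on C6 at the transition state of the heavier-group carbon to carbonyl carbon path and 0.04 e on C4. I keep the atom labels straight as I read these. C4 still bears the ethyl group and C6 still bears the tert-butyl group.

The saddle points are done. I go on to the far ends of the two paths, the two rings I drew at the start. Where does each pairing end up? The reaction energy in electronic energy between the minima at the two ends of the path at ωB97M-V/def2-TZVP//B3LYP-D3(BJ)/def2-SVP in the gas phase on the lighter-group carbon to carbonyl carbon path, -71.3 kcal/mol, is lower than that on the heavier-group carbon to carbonyl carbon path, -68.4 kcal/mol.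

I finish on a second pair of barriers, a 4.0 kcal/mol barrier in electronic energy above the complex of the two partners at B3LYP-D3(BJ)/def2-SVP in the gas phase on the lighter-group carbon to carbonyl carbon path and a 4.2 kcal/mol barrier in electronic energy above the complex of the two partners at B3LYP-D3(BJ)/def2-SVP in the gas phase on the heavier-group carbon to carbonyl carbon path.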